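Before any energy is named, what can be read off the drawn structures? Each reactant is a six-membered ring with two double bonds: `FC1=CCC=CC1` for the fluoro member, `FC(F)C1=CCC=CC1` for the difluoromethyl member. With labels, the fluoro reaction is `F[C:1]1=[CH:3][CH2:5][CH:10]=[CH:11][CH2:7]1>>F[c:1]1[cH:3][cH:5][cH:10][cH:11][cH:7]1.[H][H]`, and the same labels serve the difluoromethyl member. H5-C5 breaks, C7-H7 breaks, and H5-H7 forms. The one change between the members is the group on C1. C1 keeps that group and gives up no atom, but it is joined directly to C7, which gives up H7. C5, which gives up H5, lies across the ring from C7.

What should such a swap do? The forecaster reasoned that neither group changes its bonding and that each acts only through the ring. It thought that the fluorine atom would help the reactant and the developing ring in about equal measure. It judged that the difluoromethyl group's pull on C7 would do very little. The forecaster concluded that the two barriers would come out about the same, and that the gap between them would be slight.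

Energies are given in electronic energy at ωB97M-V/def2-TZVP//B3LYP-D3(BJ)/def2-SVP in the gas phase, unless something else is named, and a barrier is counted from the reactant at its lowest located minimum. On the ordering of the members, the blind forecast that the two barriers would come out about the same does not hold: the barrier in electronic energy above the reactant at its lowest located minimum at ωB97M-V/def2-TZVP//B3LYP-D3(BJ)/def2-SVP in the gas phase for the difluoromethyl member, 51.2 kcal/mol, is lower than that for the fluoro member, 53.7 kcal/mol. The blind forecast of 0.6 kcal/mol for the gap between the two barriers in electronic energy above the reactant at its lowest located minimum at ωB97M-V/def2-TZVP//B3LYP-D3(BJ)/def2-SVP in the gas phase came out 1.9 kcal/mol too small. From one member to the other, the barrier in electronic energy above the reactant at its lowest located minimum at ωB97M-V/def2-TZVP//B3LYP-D3(BJ)/def2-SVP in the gas phase of the difluoromethyl member lies 2.5 kcal/mol below that of the fluoro member.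

A difference in barrier alone leaves the transition states unseen, and those have to be inspected next. By bond order is meant the Wiberg bond order in the IAO basis, by charge the IAO charge, at B3LYP-D3(BJ)/def2-SVP. The group stands on C1, joined to C7. The bond to ask about is C7-H7, with H5-C5 as its counterpart across the ring. How long are these two bonds? H5-C5 at the transition state of the fluoro member, 1.50 Å, and C7-H7, 1.50 Å, are about the same. How far has each come? At the transition state of the fluoro member, C7-H7 and H5-C5 are about equally far along. The same two questions go to the other member. H5-C5 at the transition state of the difluoromethyl member, 1.51 Å, and C7-H7, 1.50 Å, are about the same, and H5-C5 and C7-H7 are about equally far along at the transition state of the difluoromethyl member. Where on the path do these saddle points stand? The transition state is central in both members.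

What, then, can be set side by side across the pair? The two members are about the same in the H5-H7 distance, the H5-C5 distance, the C7-H7 distance, the charge on H5, the charge on C5 and the charge on H7, all at the transition state. That leaves C7, the atom joined to C1. There, the charge on C7 at the transition state of the fluoro member, -0.19 e, is more negative than that at the transition state of the difluoromethyl member, -0.15 e.

Where does the step end? Each member ends as a substituted benzene ring, `Fc1ccccc1` or `FC(F)c1ccccc1`, plus a hydrogen molecule, `[H][H]`. The reaction energy in electronic energy between the separate, relaxed molecules of the two sides at ωB97M-V/def2-TZVP//B3LYP-D3(BJ)/def2-SVP in the gas phase for the fluoro member, 2.4 kcal/mol, is lower than that for the difluoromethyl member, 3.5 kcal/mol.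

One question remains for a sceptic: what do the two barriers look like at the other level in use? The barrier in electronic energy above the reactant at its lowest located minimum at B3LYP-D3(BJ)/def2-SVP in the gas phase for the fluoro member, 50.2 kcal/mol, is higher than that for the difluoromethyl member, 48.1 kcal/mol.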